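`C[S@:1]([CH2:6][C:5](C(F)F)=[CH2:9])=[O:3]`

Look at sulfur to begin with. S1 carries a methyl group, the oxygen O3 and the methylene carbon C6. C6 is bonded to C5, and C5 bears a difluoromethyl group and the terminal methylene carbon C9. Here is the step as drawn: `C[S@:1]([CH2:6][C:5](C(F)F)=[CH2:9])=[O:3]>>C[S:1][O:3][CH2:9][C:5](C(F)F)=[CH2:6]`.

As drawn, from left to right, this step is a [2,3]-sigmatropic rearrangement of an allylic sulfoxide or selenoxide (the Mislow-Evans type).

What has to change? C9-O3 forms and C6-S1 breaks. C5-C6 rises to a double bond, C9-C5 drops to a single bond, and S1-O3 drops to a single bond.

What would a forecaster make of this from the structures alone? The forecaster pictured a compact ring of five atoms at the transition state and expected moderate distortion at sulfur. The forecaster reasoned that the difluoromethyl group would make C9 less nucleophilic and would raise the barrier a little. The forecaster reasoned that the alkene would contribute nothing to the reaction energy because the groups on C5 would stay alike on both sides. The forecaster judged the sulfoxide to be the more stable isomer, so the step should run uphill.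

Now you need a convention for the numbers. Unless the sentence names something else, read every energy as electronic energy at ωB97M-V/def2-TZVP on geometries from B3LYP-D3(BJ)/def2-SVP in the gas phase and every barrier as measured from the reactant at its lowest located minimum.

How high is the climb, then? The calculation gives a barrier that comes to 26.9 kcal/mol in electronic energy above the reactant at its lowest located minimum at ωB97M-V/def2-TZVP//B3LYP-D3(BJ)/def2-SVP in the gas phase. The blind forecast of 22.0 kcal/mol for the barrier in electronic energy above the reactant at its lowest located minimum at ωB97M-V/def2-TZVP//B3LYP-D3(BJ)/def2-SVP in the gas phase lies 4.9 kcal/mol under the calculated value.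

Where else could you start the count? Your other zero is the minimum at the reactant end of the path. From there you read a barrier that comes to 27.1 kcal/mol in electronic energy above the minimum at the reactant end of the path at ωB97M-V/def2-TZVP//B3LYP-D3(BJ)/def2-SVP in the gas phase.

And what about the method? Keep the structures and swap the energy calculation: one set of structures, the saddle point and the minima on both sides as optimised at B3LYP-D3(BJ)/def2-SVP, gives a barrier in electronic energy above the reactant at its lowest located minimum in the gas phase of 14.6 kcal/mol at B3LYP-D3(BJ)/def2-SVP, 24.2 kcal/mol at PBE0-D3(BJ)/def2-TZVP, 22.3 kcal/mol at ωB97X-D/6-311+G(d,p), 27.6 kcal/mol at ωB97X-D/def2-TZVP and 26.9 kcal/mol at ωB97M-V/def2-TZVP. Your reference now is the level that made the geometries. For the first comparison, in electronic energy in the gas phase, the change from B3LYP-D3(BJ)/def2-SVP to PBE0-D3(BJ)/def2-TZVP//B3LYP-D3(BJ)/def2-SVP raises the barrier, counted from the reactant at its lowest located minimum, by 9.6 kcal/mol. Next, in electronic energy in the gas phase, the change from B3LYP-D3(BJ)/def2-SVP to ωB97X-D/6-311+G(d,p)//B3LYP-D3(BJ)/def2-SVP raises the barrier, counted from the reactant at its lowest located minimum, by 7.7 kcal/mol. And for the third, in electronic energy in the gas phase, the change from B3LYP-D3(BJ)/def2-SVP to ωB97X-D/def2-TZVP//B3LYP-D3(BJ)/def2-SVP raises the barrier, counted from the reactant at its lowest located minimum, by 13.0 kcal/mol.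

Where does the step lead?

The path has a reaction energy that comes to 2.6 kcal/mol in electronic energy between the minima at the two ends of the path at ωB97M-V/def2-TZVP//B3LYP-D3(BJ)/def2-SVP in the gas phase.

The geometry's level has a reaction energy that comes to -7.8 kcal/mol in electronic energy between the minima at the two ends of the path at B3LYP-D3(BJ)/def2-SVP in the gas phase.

The step also has a reaction energy that comes to 2.3 kcal/mol in electronic energy between the reactant and the product, each at its lowest located minimum at ωB97M-V/def2-TZVP//B3LYP-D3(BJ)/def2-SVP in the gas phase.

The blind forecast of 6.0 kcal/mol for the reaction energy in electronic energy between the reactant and the product, each at its lowest located minimum at ωB97M-V/def2-TZVP//B3LYP-D3(BJ)/def2-SVP in the gas phase lies 3.7 kcal/mol over the calculated value.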